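Faced with `C[C:2](O)(O)[C:7](C)(N)[CH2:3][OH:6]>>C[C:2](O)(O)[CH2:3][C:7](C)(N)[OH:6]`, the forecaster pictured a dyotropic rearrangement in which two groups on adjacent carbons would trade places. C2 carries a methyl group and two hydroxyl groups and is bonded to C7. C7 carries a methyl group and an amino group and is also bonded to C3, the methylene carbon that bears the hydroxyl oxygen O6. Two bonds break and two form: C2-C7 and C3-O6 break, and C2-C3 and C7-O6 form, so C2 ends up on C3 and O6 ends up on C7.

The forecaster pictured C2 and O6 each bridging C7 and C3 in a compact transition state. The forecaster reasoned that a neutral shift through such a four-centre geometry would be costly in itself, because both breaking bonds would have to loosen at once with poor overlap. It argued that the amino group on C7 should donate into the partial positive charge developing there, with the methyl group adding support. The two hydroxyl groups on C2 were expected to stabilise that carbon as a bridging group. The forecaster concluded that these donors would lower the cost of the shift. The forecaster judged that the two ends would have similar bond counts, so that the reaction should be close to thermoneutral. It inferred that the transition state should lie roughly midway between the two ends. The forecaster expected both breaking bonds to be stretched there past their normal lengths and to be still unsevered.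

How high is the pass? What follows is electronic energy at ωB97M-V/def2-TZVP on geometries from B3LYP-D3(BJ)/def2-SVP in the gas phase wherever nothing else is named, with each barrier counted from the minimum at the reactant end of the path. The step as a whole carries a reaction energy in electronic energy between the minima at the two ends of the path at ωB97M-V/def2-TZVP//B3LYP-D3(BJ)/def2-SVP in the gas phase that comes to -5.0 kcal/mol. At this level the step runs further downhill than the forecast of a nearly thermoneutral reaction suggested. The climb itself comes out as a barrier of 99.2 kcal/mol in electronic energy above the minimum at the reactant end of the path at ωB97M-V/def2-TZVP//B3LYP-D3(BJ)/def2-SVP in the gas phase. The blind forecast of 45.0 kcal/mol for the barrier in electronic energy above the minimum at the reactant end of the path at ωB97M-V/def2-TZVP//B3LYP-D3(BJ)/def2-SVP in the gas phase was 54.2 kcal/mol too low.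

Geometry at the saddle point comes next, beginning with the breaking carbon-carbon bond. Along the path the calculation takes this bond from a C2-C7 distance of 1.56 Å at the reactant end of the path to a C2-C7 distance of 2.41 Å at the transition state. The forecast of 2.05 Å for C2-C7 was 0.36 Å too short. The breaking carbon-oxygen bond runs from a C3-O6 distance of 1.42 Å at the reactant end of the path to a C3-O6 distance of 1.99 Å at the transition state. The forecast of 1.90 Å for C3-O6 was 0.09 Å too short, which counts as a hit. The two forming bonds complete the set of lengths. The first of them runs from a C2-C3 distance of 2.21 Å to a C2-C3 distance of 1.55 Å at the product end of the path. The second runs from a C7-O6 distance of 2.24 Å at the transition state to a C7-O6 distance of 1.43 Å at the product end of the path.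

How far has each bond come at the saddle point? The charges are IAO charges and the bond orders are of Wiberg's kind, in the IAO basis, at B3LYP-D3(BJ)/def2-SVP. On the breaking side the optimised structure has a bond order of 0.19 for C2-C7 at the transition state and a bond order of 0.34 for C3-O6. On the forming side stand a bond order of 0.32 for C2-C3 and a bond order of 0.17 for C7-O6. In terms of the whole change, C2-C7 has covered 79% of the way to its product bond order, and C3-O6 has covered 67% of the way to its product bond order. Of the forming bonds, C2-C3 has covered 33% of the way to its product bond order, and C7-O6 has covered 15% of the way to its product bond order. Along the path C2-C7 changes before C2-C3, and along the path C7-O6 lags behind C3-O6. The travelling oxygen appears as O6 with a charge of -0.54 e at the reactant end of the path and as O6 with a charge of -0.78 e at the transition state. The travelling carbon appears as C2 with a charge of 0.41 e at the reactant end of the path and as C2 with a charge of 0.28 e at the transition state. The path has a single stage, and on average the four forming and breaking bonds stand at 49% of their change in bond order at the transition state. The saddle point also has a synchronicity of 0.66 at the transition state. The blind forecast that the transition state would be central holds: this is a central transition state.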